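Here is the step as drawn: `C[C:3]#[N+:4][CH2-:9].C[C:6]#[C:2]C=O>>C[C:3]1=[N:4][CH2:9][C:2](C=O)=[C:6]1C`. On one molecule a methyl group sits on C3, and N4 links C3 to the methylene end, C9, which carries the formal negative charge beside the formal positive charge on N4. On the other molecule a methyl group sits on C6 and the formyl group sits on C2.

As drawn, from left to right, this step is a 1,3-dipolar cycloaddition of a nitrile ylide to an alkyne.

Partner A is `[CH2-:9][N+:4]#[C:3]C`, which bears C3, N4 and C9, and partner B is `C[C:6]#[C:2]C=O`, which bears C2 and C6. Two bonds have to form, C3-C6 and C9-C2, and no bond is drawn as breaking. C6-C2 is drawn triple in partner B and double in the product, and C3-N4 is drawn triple in partner A and double in the product.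

From these structures the forecaster reasoned, probably wrongly, that joining C9 to C2 and C3 to C6 went against the orbital coefficients, which for such partners usually favour this pairing. It expected a barrier somewhat above the best possible for this pair, and it expected the reactive partner A and the activated partner B to keep that barrier in check. The forecaster judged C9 the most nucleophilic site and C3 the less reactive end, probably mistakenly, since the nucleophilic end of a simple nitrile ylide is usually the nitrile carbon, here C3. It expected the methyl group on C6 to hold back the approach of C3. The forecaster concluded that C9-C2 would be clearly shorter and further along at the transition state, with C3-C6 lagging.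

Now to the saddle point itself. The optimised structure has C3-C6 at 2.30 Å and C9-C2 at 2.81 Å at the transition state. For the distance at C3-C6, the forecast of 2.55 Å for C3-C6 was 0.25 Å too long. The forecast of 2.15 Å for C9-C2 was 0.66 Å too short. The closed ring has C3-C6 at 1.49 Å at the product end of the path and C9-C2 at 1.50 Å.

How far has each bond come at the saddle point? Bond orders are Wiberg bond orders in the IAO basis, at B3LYP-D3(BJ)/def2-SVP. The two new links stand at a C3-C6 bond order of 0.24 at the transition state and a C9-C2 bond order of 0.10. C3-C6 has made 22% of its change in bond order, and C9-C2 has made 10% of its change in bond order. Along the path C9-C2 lags behind C3-C6. On the sequence of the two bonds, the blind forecast that C9-C2 would be further along than C3-C6 at the transition state has the numbers leaning against it: they put C3-C6 ahead, though not by enough on every measure for a firm call. Along the path the bonds change in one stage, and the transition state is early.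

Which pairing of frontier orbitals lies closer in energy? The gap from the HOMO of partner A to the LUMO of partner B at B3LYP-D3(BJ)/def2-SVP, 3.5 eV, is smaller than the gap from the HOMO of partner B to the LUMO of partner A at B3LYP-D3(BJ)/def2-SVP, 7.2 eV.

Now the energies. The level is ωB97M-V/def2-TZVP//B3LYP-D3(BJ)/def2-SVP in the gas phase, the energies are given in free energy (low modes after Grimme, 1 M) and a barrier is counted from the complex of the two partners, unless something else is named. What does it cost to bend each partner into shape? The electronic distortion energy of partner A at B3LYP-D3(BJ)/def2-SVP in the gas phase, 6.1 kcal/mol, and that of partner B, 6.1 kcal/mol, are about the same. The bent partners then meet with an electronic interaction energy of -13.3 kcal/mol between the two distorted partners at the transition state at B3LYP-D3(BJ)/def2-SVP in the gas phase.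

How high is the climb? The calculation gives an 8.5 kcal/mol barrier at ωB97M-V/def2-TZVP//B3LYP-D3(BJ)/def2-SVP in the gas phase, in free energy (low modes after Grimme, 1 M), above the complex of the two partners. Set beside that barrier, the blind forecast of 13.0 kcal/mol for the barrier in free energy (low modes after Grimme, 1 M) above the complex of the two partners at ωB97M-V/def2-TZVP//B3LYP-D3(BJ)/def2-SVP in the gas phase was 4.5 kcal/mol too high. Past the saddle point the step ends with a -87.6 kcal/mol reaction energy at ωB97M-V/def2-TZVP//B3LYP-D3(BJ)/def2-SVP in the gas phase, in free energy (low modes after Grimme, 1 M), between the minima at the two ends of the path.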